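Student: In the step `CCC/[C:4](C)=[S+:2]/[O-:1].CC[C:8]#[C:5]C>>CCC[C@:4]1(C)[S:2][O:1][C:5](C)=[C:8]1CC`, how high is the barrier, and how far does that number differ from level to level?

Tutor: Begin with the bonds. C4-C8 and O1-C5 are the two new bonds, and as drawn no bond breaks outright. C4-S2 drops to a single bond. C8-C5, the triple bond of the alkyne, is a double bond in the product. In the sulfine, C4 carries a propyl and a methyl group, S2 has a formal plus charge and O1 a formal minus charge. In the alkyne, C8 carries an ethyl group and C5 a methyl group. In the drawn product, C4, S2, O1, C5 and C8 form a ring of five atoms, and the formal charges are gone.

As drawn, from left to right, this step is a 1,3-dipolar cycloaddition of a sulfine (a thiocarbonyl oxide) to an alkyne.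

At the saddle point the reacting atoms form a ring of five atoms. That saddle point and the minima on both sides were optimised at B3LYP-D3(BJ)/def2-SVP, and every other level here is a single point on those geometries. So two questions are open for each level: how high is the barrier, and what is the reaction energy?

The level is B3LYP-D3(BJ)/def2-SVP in the gas phase and the energies are given in electronic energy, unless something else is named; a barrier is counted from the separated molecules. We start with the level of the geometries, where the calculation finds a barrier in electronic energy above the separated molecules at B3LYP-D3(BJ)/def2-SVP in the gas phase that comes to 16.4 kcal/mol. Beside it stands a reaction energy in electronic energy between the separate, relaxed molecules of the two sides at B3LYP-D3(BJ)/def2-SVP in the gas phase that comes to -56.4 kcal/mol.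

Now the single points, one level after the other. The next value is a barrier in electronic energy above the separated molecules at M06-2X/def2-TZVP//B3LYP-D3(BJ)/def2-SVP in the gas phase that comes to 27.0 kcal/mol. For the two sides of the step there is a reaction energy in electronic energy between the separate, relaxed molecules of the two sides at M06-2X/def2-TZVP//B3LYP-D3(BJ)/def2-SVP in the gas phase that comes to -44.7 kcal/mol. How far does this barrier stand from our starting value? Set against B3LYP-D3(BJ)/def2-SVP, M06-2X/def2-TZVP//B3LYP-D3(BJ)/def2-SVP raises the barrier, counted from the separated molecules, by 10.6 kcal/mol, both in electronic energy in the gas phase.

The remaining level brings a barrier in electronic energy above the separated molecules at ωB97M-V/def2-TZVP//B3LYP-D3(BJ)/def2-SVP in the gas phase that comes to 25.9 kcal/mol. Its counterpart for the two sides is a reaction energy in electronic energy between the separate, relaxed molecules of the two sides at ωB97M-V/def2-TZVP//B3LYP-D3(BJ)/def2-SVP in the gas phase that comes to -46.5 kcal/mol. And the same question once again, for this barrier: how far from the starting value? Set against B3LYP-D3(BJ)/def2-SVP, ωB97M-V/def2-TZVP//B3LYP-D3(BJ)/def2-SVP raises the barrier, counted from the separated molecules, by 9.5 kcal/mol, both in electronic energy in the gas phase.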